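Reaction as drawn, for later me: `c1c(ccc(/[N:11]=[CH:5]\c2c3c(C(C=C(OC)C3=O)=O)n(c2C)C)c1)F.C1CC[N:9](/[CH:1]=[CH:7]/C)[C@@H]1[C:8]([OH:2])=O>>c1([C@H:5]([C@@H:7](/[CH:1]=[N+:9]2\CCC[C@H]2[C:8]([O-:2])=O)C)[NH:11]c2ccc(cc2)F)c2C(C(=CC(c2n(c1C)C)=O)OC)=O`.

The forecaster thought that C7 would attack C5 while the acid handed H2 from O2 to N11. What happens here is an addition of a proline enamine to an imine.

Reading the drawing myself: in the substrate C5 is double-bonded to N11, and N11 carries the fluorophenyl ring. In the propanal proline enamine C7 carries the methyl group and is double-bonded to C1. C1 sits on N9, and in the acid group C8 is bonded to O2, which bears H2. Across the arrow two bonds form, C5-C7 and N11-H2, and H2-O2 breaks. C1-C7 becomes a single bond, N9-C1 turns into a double bond and C5-N11 turns into a single bond. In the product N9 carries a positive formal charge and O2 a negative one.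

The forecaster reasoned that separating charge in the gas phase would be costly unless the proton moved with the new bond. The forecaster concluded that the step would be one concerted event. The forecaster assumed that the two partners would attract each other strongly through a contact between the acid and N11 and through their large ring faces. That attraction should offset much of the intrinsic climb of the step.

For the proton, the forecaster reasoned that N11 would grow strongly basic as C5 rehybridized and negative charge built on nitrogen. That should move H2 toward N11. The forecaster argued that the carboxylate would be poorly stabilized in the gas phase. That should keep H2 from leaving O2 entirely. The forecaster pictured H2 as shared between the two atoms and somewhat closer to O2.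

OrbMol v2 (a neural network potential) supplied both geometries and energies. On to the calculation: the scale is gas-phase electronic energy, from the separate molecules.

The climb to the saddle point comes out as a 9.9 kcal/mol barrier. The blind forecast of 5.0 kcal/mol for the barrier turned out 4.9 kcal/mol too low. Overall the step shows a -15.1 kcal/mol reaction energy between the isolated, relaxed molecules of both sides. The path was followed from one starting conformer.

Now the geometry of the saddle point, bond by bond. GFN2-xTB provided the bond orders, of Wiberg's kind. The old enamine unit shows a bond order of 1.38 for C1-C7 in the transition structure and a bond order of 1.41 for N9-C1. On the imine and the acid group, the structure has a bond order of 1.34 for C5-N11 and a bond order of 1.42 for O2-C8.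

The new carbon-carbon bond has a bond order of 0.33 for C5-C7. Its length comes in as C5-C7 at 2.20 Å at the transition state, against C5-C7 at 1.56 Å at the product end of the path.

The proton's bond to nitrogen has a bond order of 0.78 for N11-H2 in the transition state. Its distances are N11-H2 at 1.06 Å at the saddle point and N11-H2 at 1.02 Å at the path's product end. The blind forecast of 1.36 Å for N11-H2 at the saddle point came out 0.30 Å too long.

The bond that breaks shows a bond order of 0.11 for H2-O2. Its lengths are H2-O2 at 0.98 Å at the path's start and H2-O2 at 1.58 Å at the saddle point. As for the oxygen side, the forecast of 1.18 Å for H2-O2 lay 0.40 Å too short. The potential stands in for ωB97M-V/def2-TZVPD. A correction fitted to DFT on related steps lowered the energy of the saddle point by three tenths of a kcal/mol. Zero-point energy is left out of the electronic energies, and a hydrogen moves in this step.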